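Start with what sits on and next to the reacting atoms as drawn: `[CH:9]#[N+:6][CH2-:5].CN(C)/[CH:1]=[CH:2]/C#N>>CN(C)[C@H:1]1[CH:9]=[N:6][CH2:5][C@@H:2]1C#N`. As drawn, from left to right, this step is a 1,3-dipolar cycloaddition of a nitrile ylide to an alkene.

The alkene has one hydrogen on each of its two carbons. C1 carries the dimethylamino group and C2 carries the cyano group, and these two groups stand trans across the C1-C2 double bond. The other molecule is a chain of three atoms. C9 at one end has one hydrogen and a triple bond to N6, the middle atom, which bears a formal positive charge and no hydrogen. C5 at the far end is a methylene end with a formal negative charge. Two bonds form: C9-C1 joins the hydrogen-bearing end of the triple bond to the carbon with the dimethylamino group, and C5-C2 joins the methylene end to the carbon with the cyano group. The C1-C2 double bond drops to a single bond. The product is a neutral five-membered ring in which C9 keeps its hydrogen and has a double bond to N6. C1 and C2 are now stereocentres.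

The barriers told here are electronic energies, all at B3LYP-D3(BJ)/def2-SVP; as its zero a barrier has the separated molecules; a solvent model enters by single points alone, on the geometries optimised in the gas phase. This step has a barrier of 6.1 kcal/mol in the gas phase and one of 9.8 kcal/mol in a conductor-like polarizable continuum model of acetonitrile: a change of +3.7 kcal/mol. With 166 steps of this class counted, the same change of medium shifts the barrier by +1.8 kcal/mol in the median, and by +0.8 kcal/mol to +2.7 kcal/mol in eight of ten; this step is one of the counted; it lies above that span. As for a further step of this class, its barrier in the gas phase plus 1.8 kcal/mol stands for the one in the conductor-like model of acetonitrile, in most cases within 1.0 kcal/mol (so far does the span reach from its median); such a margin leaves the continuum model's own error aside; the margin of this class is larger than half of its median shift (1.0 kcal/mol against 1.8 kcal/mol): in eight of ten counted steps the barrier shifts the same way, by +0.8 kcal/mol at one end and +2.7 kcal/mol at the other. With this step's own numbers the rule reads 6.1 kcal/mol plus 1.8 kcal/mol, or 7.9 kcal/mol, beside 9.8 kcal/mol computed in the conductor-like model of acetonitrile; the two lie 1.9 kcal/mol apart, outside the margin; had nothing been added, 3.7 kcal/mol would lie between the two.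

How often such an estimate holds was counted on some computed cases of the class; for further cases it may hold less often.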